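Start with which groups sit at the reacting atoms, as drawn: `C[N-:2][N+:4]#[C:7]c1ccc([N+](=O)[O-])cc1.CS[C:3]#[CH:8]>>CS[c:3]1[c:7](-c2ccc([N+](=O)[O-])cc2)[n:4][n:2](C)[cH:8]1`.

The step drawn here, read from left to right, is a 1,3-dipolar cycloaddition of a nitrile imine to an alkyne.

In the nitrile imine `C[N-:2][N+:4]#[C:7]c1ccc([N+](=O)[O-])cc1`, a chain of three atoms runs from N2 through N4 to C7. N2 bears a methyl group and a formal negative charge. N4 bears a formal positive charge and is joined to C7 by a triple bond as drawn. C7 carries a phenyl ring with a nitro group at the ring position opposite. The alkyne `CS[C:3]#[CH:8]` is a terminal one: C8 bears a hydrogen atom, C3 bears a methylthio group through its sulfur, and C3-C8 is the triple bond between them.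

Two bonds form, each joining one end of the chain to one end of the alkyne. C7-C3 links the aryl-bearing carbon to the sulfur-bearing carbon, and N2-C8 links the methylated nitrogen to the carbon that bears the hydrogen. In the product `CS[c:3]1[c:7](-c2ccc([N+](=O)[O-])cc2)[n:4][n:2](C)[cH:8]1`, N2, N4, C7, C3 and C8 make up a new five-membered ring of two nitrogens and three carbons, with the aryl and methylthio groups on neighbouring ring carbons. C7-N4 and C3-C8, drawn as triple bonds in the two reactants, are now ring bonds, and the charges drawn on N2 and N4 are gone.

Geometries from B3LYP-D3(BJ)/def2-SVP; on them electronic energies in the gas phase, barriers from the complex of the two partners.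

The barrier of this step: 11.0 kcal/mol at B3LYP-D3(BJ)/def2-SVP; 11.2 kcal/mol at B3LYP-D3(BJ)/def2-TZVP; the move, +0.2 kcal/mol.

Among the 121 steps of its class computed alike the median move is +0.8 kcal/mol; between 0.0 kcal/mol and +1.2 kcal/mol lie eight of ten: this step lies inside that span.

What carries over to a next step computed alike is the barrier at B3LYP-D3(BJ)/def2-SVP plus the class's median, with an allowance of 0.8 kcal/mol, as an estimate of the barrier at B3LYP-D3(BJ)/def2-TZVP: eight of ten or more of the counted steps lay inside.

The bare distance between this step's two barriers is 0.2 kcal/mol; the median puts the sum at 11.8 kcal/mol, a distance of 0.6 kcal/mol: within the allowance; on this step the median added makes the miss larger, not smaller.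

The 121 steps counted include this step.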